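What does it take to close this open-chain amino diene into a ring, and how does the figure for that barrier depend on the calculation?

Start with the groups as drawn in `C/[CH:1]=[CH:7]/[C:2](C)=[CH:9]/N>>C[CH:1]1[CH:7]=[C:2](C)[CH:9]1N`: a methyl group sits on C1, another methyl group on C2, and an amino group on C9. This step is classed by the bonds that change in it: a carbon-carbon bond forms, a carbon-carbon single bond becomes a double bond and two carbon-carbon double bonds become single bonds; the other members are steps that start from one molecule, taken from a public data set and computed anew, that share this pattern. Of a structure only the changing bonds, and which of them have an atom in common, decide on membership; 10 non-hydrogen atoms is the largest member's size.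

The reactant is a chain of four carbons, C1, C7, C2 and C9, that carries double bonds at C1-C7 and C2-C9, with the single bond C2-C7 between them. C1 and C9 are the two ends of that chain, and each of them bears one hydrogen beside its group. C7, an inner atom, bears one hydrogen, and C2, the other inner atom, bears no hydrogen. In this step the two ends join: the new bond C9-C1 forms. C7-C1 drops to a single bond, C2-C9 drops to a single bond, and C2-C7 rises to a double bond. The product is a cyclobutene: its new ring of four carbons holds the methyl-bearing C1 and the amino-bearing C9 as neighbours, each now a saturated carbon with a hydrogen.

Both barriers are electronic energies in the gas phase, counted from the minimum at the reactant end of the path, on geometries from B3LYP-D3(BJ)/def2-SVP. This step's barrier is 36.5 kcal/mol at B3LYP/def2-SVP and 36.0 kcal/mol at B3LYP-D3(BJ)/def2-SVP: it moves by -0.5 kcal/mol. Over 388 steps of the class, computed alike, that change has a median of -0.5 kcal/mol; its middle eight tenths run from -1.2 kcal/mol to +0.1 kcal/mol: this step lies inside that span. The class's median move is small, -0.5 kcal/mol, so it is the allowance that counts; what carries over to a next step computed alike is the barrier at B3LYP/def2-SVP plus the class's median, with an allowance of 0.7 kcal/mol, as an estimate of the barrier at B3LYP-D3(BJ)/def2-SVP: in the class itself that held for eight of ten or more of the steps. Left as it stands, this step's 36.5 kcal/mol at B3LYP/def2-SVP lies 0.5 kcal/mol from its barrier at B3LYP-D3(BJ)/def2-SVP; once the median is added the distance is 0.0 kcal/mol (the sum: 36.0 kcal/mol): within the allowance. This step is one of the 388 steps counted.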